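Which bonds have to be made and broken in `COC(=O)c1ccc([CH2:1][CH2:2][Se@:5](C)=[O:3])cc1>>COC(=O)c1ccc([CH:1]=[CH2:2])cc1.C[Se:5][OH:3]`? H1-O3 forms, H1-C1 breaks and C2-Se5 breaks. The step drawn here, read from left to right, is a selenoxide syn elimination.

Take the left side. It is one molecule, `COC(=O)c1ccc([CH2:1][CH2:2][Se@:5](C)=[O:3])cc1`: a methyl benzoate with a two-carbon chain on the ring position opposite the ester group. C1 is the chain carbon attached to the ring, and C2 is the chain carbon attached to selenium, which puts C2 between C1 and Se5. H1 is one of the two hydrogens on C1. Se5 is the stereocentre of this molecule, drawn with a defined configuration. O3 is the oxygen on Se5, and you see it drawn with a double bond to selenium.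

What stands on the right? Two molecules. The first, `[CH2:2]=[CH:1]c1ccc(C(=O)OC)cc1`, is a methyl benzoate with a vinyl group on that same ring position. C1-C2 rises to a double bond, and those two atoms make up the vinyl group, with C2 as its methylene end. The second, `C[Se:5][OH:3]`, is methylselenenic acid. Where has H1 gone? You find it on O3, which is now a hydroxyl oxygen, and the selenium-oxygen link is drawn single. Se5 is no stereocentre on this side. Does the drawing hold any formal charge? None: every atom on both sides is drawn neutral.

The two reaction energies told here are taken between the separate, relaxed molecules of the two sides, as the product side's energy less the reactant side's; in this class one molecule becomes two; the level is B3LYP-D3(BJ)/def2-SVP in the gas phase, for geometries and harmonic frequencies too; free energies are for ideal gases at 298.15 K, each species at 1 atm. The electronic reaction energy of this step, 1.5 kcal/mol, becomes -13.5 kcal/mol in free energy: the correction amounts to -15.0 kcal/mol. -13.3 kcal/mol is the entropy term by itself: splitting one molecule into two trades vibration for translation and rotation; beside the entropy term stands -1.7 kcal/mol of zero-point energy and thermal enthalpy. Taking every class together, over 8,144 computed steps in which one molecule becomes two, none larger than 24 non-hydrogen atoms, -15.1 kcal/mol is the median correction, and from -17.1 kcal/mol to -13.3 kcal/mol lie four in five; for a similar step of a class not counted here: take 15.1 kcal/mol off its electronic reaction energy; margin 2.0 kcal/mol. The margin is too narrow for some kinds of splitting, though, which take off about 18 kcal/mol. Counting this class alone, 106 steps give a median correction of -15.1 kcal/mol, four in five between -16.4 kcal/mol and -14.1 kcal/mol; the step told here stands inside that range. The class's rule gives a further step's reaction energy in free energy as its electronic reaction energy less 15.1 kcal/mol, give or take 1.3 kcal/mol, that range's farthest reach from its median; both margins are on the correction between the two kinds of energy, neither on the level's own error. Here the rule by the count of molecules yields -13.6 kcal/mol and the calculation -13.5 kcal/mol: a gap of 0.1 kcal/mol, inside that rule's margin of 2.0 kcal/mol. The class's rule yields 1.5 kcal/mol less 15.1 kcal/mol, that is -13.6 kcal/mol, and leaves 0.1 kcal/mol to the computed -13.5 kcal/mol: inside the class's margin of 1.3 kcal/mol; of the two rules neither lands nearer.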